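`C[Si](C)(C)C[n:7]1[n:9][c:3](C)[o:4][c:2]1=O`

Look at the two bonds that have to break, C3-O4 and N7-C2, in this reaction: `C[Si](C)(C)C[n:7]1[n:9][c:3](C)[o:4][c:2]1=O>>C[Si](C)(C)C[N-:7][N+:9]#[C:3]C.O=[C:2]=[O:4]`. As drawn, from left to right, this step is a loss of carbon dioxide from a 1,3,4-oxadiazol-2(3H)-one to a nitrile imine.

What is the starting molecule? It is `C[c:3]1[n:9][n:7](C[Si](C)(C)C)[c:2](=O)[o:4]1`, a five-membered ring of N7, N9, C3, O4 and C2. Walk round it and you meet N7 joined to N9, N9 double-bonded to C3, C3 joined to O4, O4 joined to C2, and C2 joined back to N7. What sits on these atoms outside the ring? C2 carries a carbonyl oxygen, an atom with no label of its own. C3 carries a methyl group. N7 carries a methylene group, and that methylene carbon is bonded to a silicon atom with three methyl groups on it. N9 and O4 carry no substituent. None of the bonds at silicon is among those that change, and every hydrogen stays on its carbon.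

Where does the ring come apart? Cutting C3-O4 and N7-C2 gives two fragments: C2 and O4 with the carbonyl oxygen in one, and N7, N9 and C3 with their substituents in the other. Does any bond form between atoms that were apart? No: the new bonding lies between neighbours of the ring.

What is new in the products? In `O=[C:2]=[O:4]`, C2-O4 rises to a double bond, and C2 now bears two double bonds to oxygen. In `C[C:3]#[N+:9][N-:7]C[Si](C)(C)C`, C3-N9 rises to a triple bond, N9 bears a formal positive charge and N7 a formal negative charge. N9-N7 is drawn as a single bond on both sides of the arrow.

Gas phase, electronic energies, barriers from the reactant at its lowest located minimum; the geometries come from B3LYP-D3(BJ)/def2-SVP. Between M06-2X/def2-TZVP and ωB97M-V/def2-TZVP this step's barrier moves by +1.4 kcal/mol: from 59.3 kcal/mol to 60.7 kcal/mol. In its class, 82 steps computed alike, the same change comes to +0.8 kcal/mol in the median and to between +0.5 kcal/mol and +1.4 kcal/mol in eight of ten: this step lies at the upper edge of that span. A next step of this class computed alike: its barrier at M06-2X/def2-TZVP plus the class's median, give or take 0.6 kcal/mol, is what to expect at ωB97M-V/def2-TZVP: it held in eight of ten or more of these steps. This step's own sum, 60.1 kcal/mol, misses its barrier at ωB97M-V/def2-TZVP by 0.6 kcal/mol: within the allowance; taken as it is, the barrier at M06-2X/def2-TZVP misses that at ωB97M-V/def2-TZVP by 1.4 kcal/mol; this step is itself among the 82 steps counted.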